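`CC(=O)[CH:1]=[N+:3]=[N-:4].C[C:2](C)=[N:6]C(F)(F)F`

Notes for later, on what "the barrier" means for one saddle point. The reacting atoms form a ring of five atoms, running around as C1, N3, N4, N6 and C2. The step as drawn is `CC(=O)[CH:1]=[N+:3]=[N-:4].C[C:2](C)=[N:6]C(F)(F)F>>CC(=O)[C@@H:1]1[N:3]=[N:4][N:6](C(F)(F)F)[C:2]1(C)C`. The step drawn here, read from left to right, is a 1,3-dipolar cycloaddition of a diazo compound to an imine.

Reading the left side: C1 carries one hydrogen and the carbonyl group and starts the chain to N3 and N4, with a formal plus on N3 and a formal minus on N4. In the partner, C2 carries two methyl groups and is double-bonded to N6, and N6 carries the trifluoromethyl group. Reading the right side: C1-C2 is a new bond and N4-N6 is a new bond, so two bonds form. C1-N3 drops to a single bond, and C2-N6 drops to a single bond. The drawn product has no formal charges, and its ring holds a double bond between N3 and N4. At the saddle point here, the carbonyl group on C1 is s-trans to the reacting C1-N3 double bond.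

Open questions. How high is the climb to this saddle point? Is that one number, or does it move with the level and the medium? Where does the path end?

A convention comes ahead of any energy: unless something else is named, an energy here is an electronic energy at ωB97M-V/def2-TZVP on geometries from B3LYP-D3(BJ)/def2-SVP in the gas phase, and a barrier is counted from the separated molecules. The calculation gives this saddle point a barrier of 20.1 kcal/mol in electronic energy above the separated molecules at ωB97M-V/def2-TZVP//B3LYP-D3(BJ)/def2-SVP in the gas phase.

Now for the same structures under other levels. Keeping the structures of the saddle point and of the minima on both sides as B3LYP-D3(BJ)/def2-SVP gave them, the barrier in electronic energy above the separated molecules in the gas phase is 17.8 kcal/mol at B3LYP-D3(BJ)/def2-SVP, 22.7 kcal/mol at B3LYP-D3(BJ)/def2-TZVP, 18.7 kcal/mol at M06-2X/6-311+G(d,p), 20.4 kcal/mol at ωB97X-D/6-311+G(d,p) and 20.1 kcal/mol at ωB97M-V/def2-TZVP.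

Next, the shifts, one at a time. In electronic energy in the gas phase, the change from B3LYP-D3(BJ)/def2-SVP to B3LYP-D3(BJ)/def2-TZVP//B3LYP-D3(BJ)/def2-SVP raises the barrier, counted from the separated molecules, by 4.9 kcal/mol. The second shift is this: in electronic energy in the gas phase, the change from B3LYP-D3(BJ)/def2-SVP to M06-2X/6-311+G(d,p)//B3LYP-D3(BJ)/def2-SVP moves the barrier, counted from the separated molecules, by 0.9 kcal/mol, which counts as about the same. The third one completes the comparison: in electronic energy in the gas phase, the change from B3LYP-D3(BJ)/def2-SVP to ωB97X-D/6-311+G(d,p)//B3LYP-D3(BJ)/def2-SVP raises the barrier, counted from the separated molecules, by 2.6 kcal/mol.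

The medium comes last, with four continuum settings to go through. Going from the gas phase to a conductor-like polarizable continuum model of acetonitrile at B3LYP-D3(BJ)/def2-SVP, in electronic energy, raises the barrier, counted from the separated molecules, by 1.5 kcal/mol. Going from the gas phase to the SMD (solvation model based on density) continuum model of acetonitrile at B3LYP-D3(BJ)/def2-SVP, in electronic energy, moves the barrier, counted from the separated molecules, by 0.7 kcal/mol, which counts as about the same. Going from the gas phase to a conductor-like polarizable continuum model of toluene at B3LYP-D3(BJ)/def2-SVP, in electronic energy, moves the barrier, counted from the separated molecules, by 0.8 kcal/mol, which counts as about the same. Going from the gas phase to the SMD (solvation model based on density) continuum model of toluene at B3LYP-D3(BJ)/def2-SVP, in electronic energy, moves the barrier, counted from the separated molecules, by 0.9 kcal/mol, which counts as about the same.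

That leaves the far end of the path, the ring of the product. The step has a reaction energy in electronic energy between the minima at the two ends of the path at B3LYP-D3(BJ)/def2-SVP in the gas phase that comes to -0.9 kcal/mol. It also has a reaction energy in electronic energy between the minima at the two ends of the path at ωB97M-V/def2-TZVP//B3LYP-D3(BJ)/def2-SVP in the gas phase that comes to -5.3 kcal/mol.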